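`C[C:10]1=[C:6](c2ccc(F)cc2)[CH2:4][CH:9]=[CH:2][CH2:5]1`

A: Take one position, the group on C6, and try ten groups there: 4-fluorophenyl, 4-cyanophenyl, 3,5-difluorophenyl, phenoxy, 4-bromophenyl, 2-fluorophenyl, 4-nitrophenyl, trimethylsiloxy, pentafluorophenyl and 3-nitrophenyl.

B: What ring carries them?

A: The 4-fluorophenyl member shows it: `C[C:10]1=[C:6](c2ccc(F)cc2)[CH2:4][CH:9]=[CH:2][CH2:5]1`. The ring has six carbons and two drawn double bonds, C6-C10 and C2-C9. C6 holds the varied group and C10 holds a methyl group. C4 and C5 each carry two hydrogens. C4 is bonded to C6 and C9, and C5 is bonded to C10 and C2.

B: And the reaction they all share?

A: With the labels on, the step is `C[C:10]1=[C:6](c2ccc(F)cc2)[CH2:4][CH:9]=[CH:2][CH2:5]1>>C[c:10]1[c:6](-c2ccc(F)cc2)[cH:4][cH:9][cH:2][cH:5]1.[H][H]`. H4-C4 breaks, C5-H5 breaks, and H4-H5 forms. That makes one bond formed and two broken. The ring ends as a benzene ring in `Cc1ccccc1-c1ccc(F)cc1`, and the two hydrogens leave as `[H][H]`. All ten members carry the same labels on these atoms.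

B: Where does the varied group stand relative to the atoms that react?

A: C6 is bonded directly to C4. C10 stands between C6 and C5. The group itself takes part in none of the listed bond changes.

B: How do the ten sort, going by the drawings alone?

A: By the atom that links the group to C6. Two members link through oxygen: phenoxy, `CC1=C(Oc2ccccc2)CC=CC1`, and trimethylsiloxy, `CC1=C(O[Si](C)(C)C)CC=CC1`. The other eight link through a carbon of a phenyl ring.

B: And within those eight?

A: By the place of the ring substituents. In 4-fluorophenyl, 4-cyanophenyl, 4-bromophenyl and 4-nitrophenyl the substituent stands three bonds from the linking carbon. In 3-nitrophenyl and 3,5-difluorophenyl it stands two bonds away, and in 2-fluorophenyl one bond away. Pentafluorophenyl has a fluorine on each of the five remaining ring carbons.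

B: Two questions are open, then. How high is the climb for each member, and what changes from member to member along with it?

A: The climb comes first. Energies are given in electronic energy at ωB97M-V/def2-TZVP//B3LYP-D3(BJ)/def2-SVP in the gas phase, unless something else is named, and a barrier is counted from the reactant at its lowest located minimum. Among the members with the substituent three bonds from the linking carbon, the barrier in electronic energy above the reactant at its lowest located minimum at ωB97M-V/def2-TZVP//B3LYP-D3(BJ)/def2-SVP in the gas phase for the 4-fluorophenyl member, 49.3 kcal/mol, and that for the 4-cyanophenyl member, 49.7 kcal/mol, are about the same.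

B: What about 4-bromophenyl set beside 2-fluorophenyl?

A: The barrier in electronic energy above the reactant at its lowest located minimum at ωB97M-V/def2-TZVP//B3LYP-D3(BJ)/def2-SVP in the gas phase for the 4-bromophenyl member, 49.2 kcal/mol, and that for the 2-fluorophenyl member, 49.7 kcal/mol, are about the same.

B: Pentafluorophenyl and 3-nitrophenyl?

A: The barrier in electronic energy above the reactant at its lowest located minimum at ωB97M-V/def2-TZVP//B3LYP-D3(BJ)/def2-SVP in the gas phase for the pentafluorophenyl member, 50.1 kcal/mol, and that for the 3-nitrophenyl member, 49.3 kcal/mol, are about the same.

B: Now a carbon-linked member beside an oxygen-linked one.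

A: The barrier in electronic energy above the reactant at its lowest located minimum at ωB97M-V/def2-TZVP//B3LYP-D3(BJ)/def2-SVP in the gas phase for the 4-nitrophenyl member, 49.8 kcal/mol, is lower than that for the trimethylsiloxy member, 51.1 kcal/mol.

B: That leaves 3,5-difluorophenyl and phenoxy.

A: The calculation gives a barrier of 49.2 kcal/mol in electronic energy above the reactant at its lowest located minimum at ωB97M-V/def2-TZVP//B3LYP-D3(BJ)/def2-SVP in the gas phase for the 3,5-difluorophenyl member. For the other one, the highest barrier in electronic energy above the reactant at its lowest located minimum at ωB97M-V/def2-TZVP//B3LYP-D3(BJ)/def2-SVP in the gas phase in the series is 52.2 kcal/mol, for the phenoxy member. The ten values cover a range of 3.0 kcal/mol between the lowest and the highest value of the barrier in electronic energy above the reactant at its lowest located minimum at ωB97M-V/def2-TZVP//B3LYP-D3(BJ)/def2-SVP in the gas phase in the series.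

B: Let us look at the saddle point. How far have the bonds come there, and what do we use for charges?

A: Here the bond orders are of Wiberg's kind, in the IAO basis and the charges are IAO charges, at B3LYP-D3(BJ)/def2-SVP. The optimised saddle point of one carbon-linked member has H4-H5 at 1.03 Å and H4-C4 at 1.50 Å and C5-H5 at 1.50 Å at the transition state of the 4-fluorophenyl member. One of the oxygen-linked pair has H4-H5 at 1.04 Å and H4-C4 at 1.51 Å and C5-H5 at 1.50 Å at the transition state of the phenoxy member.

B: Which of the two carbon-hydrogen bonds has gone further in those two?

A: At the transition state of the 4-fluorophenyl member, C5-H5 and H4-C4 are about equally far along. Likewise, H4-C4 and C5-H5 are about equally far along at the transition state of the phenoxy member. Over the series, the transition state is central in all ten members.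

B: Take one more quantity, then. C4 is the ring carbon bonded to C6, the atom that holds the group. What charge does C4 carry, member by member?

A: In the oxygen-linked pair the calculation has C4 with a charge of -0.18 e at the transition state of the phenoxy member and C4 with a charge of -0.18 e at the transition state of the trimethylsiloxy member. Among the carbon-linked members there are C4 with a charge of -0.16 e at the transition state of the 4-cyanophenyl member, C4 with a charge of -0.15 e at the transition state of the 4-nitrophenyl member and C4 with a charge of -0.15 e at the transition state of the 4-bromophenyl member. Then come C4 with a charge of -0.15 e at the transition state of the 4-fluorophenyl member, C4 with a charge of -0.15 e at the transition state of the 2-fluorophenyl member and C4 with a charge of -0.15 e at the transition state of the 3,5-difluorophenyl member. The last two are C4 with a charge of -0.15 e at the transition state of the 3-nitrophenyl member and C4 with a charge of -0.15 e at the transition state of the pentafluorophenyl member.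

B: Does the charge on C4 at the transition state go along with the barrier here?

A: Among the ten members, in every pair that differs in both, the lower barrier in electronic energy above the reactant at its lowest located minimum at ωB97M-V/def2-TZVP//B3LYP-D3(BJ)/def2-SVP in the gas phase goes with the less negative charge on C4 at the transition state; in three further pairs the barrier differs though that charge does not.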